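Here is the reaction, and your task is to read off what sits on the ring in the molecule at the left: `O=[C:6]1[CH2:1][C@@H:9](c2ccccn2)[O:5]1>>O=[C:6]=[O:5].c1ccc([CH:9]=[CH2:1])nc1`. The step drawn here, read from left to right, is a loss of carbon dioxide from a beta-lactone ([2+2] cycloreversion to an alkene).

What is the reactant? It is a four-membered ring of three carbons and one oxygen, with C6, C1, C9 and O5 in that order around it. What sits on each ring atom? C9 bears a hydrogen and a pyridine ring, attached through the ring carbon next to the pyridine nitrogen, and C9 is the one stereocentre of the molecule. Its neighbour C1 is a methylene group, with two hydrogens and no other substituent. C6 is a carbonyl carbon: it carries an oxygen outside the ring, double-bonded and without a label, and has single bonds to C1 and O5. O5 is the ring oxygen, with single bonds to C6 and C9 and nothing else.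

Which bonds change? Two ring bonds break, and they share no atom: C1-C6 and C9-O5. The other two ring bonds remain and change in order: C1-C9 rises to a double bond, and O5-C6 rises to a double bond.

What stands on the right? There are two separate molecules. One is carbon dioxide, `O=[C:6]=[O:5]`, in which C6 bears two double bonds to oxygen. The other is the alkene `[CH2:1]=[CH:9]c1ccccn1`, in which C9 keeps its hydrogen and its pyridine ring, and C1 is a methylene end. The pyridine ring is drawn the same on both sides.

In this class one molecule passes through the saddle point; level, geometries and harmonic frequencies: B3LYP-D3(BJ)/def2-SVP, gas phase; both barriers count from the reactant at its lowest located minimum. The energy that vibrations keep at absolute zero, the zero-point energy, differs between starting point and saddle point: that difference is added. The barrier goes from 34.4 kcal/mol in electronic energy to 32.0 kcal/mol with zero-point energy: by -2.4 kcal/mol. Four in five of 170 counted reactions of the class show a correction from -2.8 kcal/mol to -2.0 kcal/mol, median -2.4 kcal/mol. For a further reaction of the class: its electronic barrier less 2.4 kcal/mol, margin 0.4 kcal/mol: enough in at least four of five counted reactions. Here: 34.4 kcal/mol less 2.4 kcal/mol leaves 32.0 kcal/mol, against 32.0 kcal/mol computed: 0.0 kcal/mol apart, inside the margin. With the geometries unchanged, a better level, ωB97M-V/def2-TZVP, gives this step an electronic barrier of 41.6 kcal/mol.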